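The reactant `C[C:1](=[O:4])[CH2:8][C:2](N)=O` has a ketone carbon C1 that bears a methyl group, the carbonyl oxygen O4 and the methylene carbon C8. C8 is in turn bonded to the amide carbon C2, which bears an amino group and a carbonyl oxygen of its own. In the product `C[C:1]([O:4][C:2](N)=O)=[CH2:8]` the carbamoyl group sits on O4. Between the two drawings C2-O4 forms and C8-C2 breaks, C8-C1 rises to a double bond and C1-O4 drops to a single bond. The reacting atoms C1, C8, C2 and O4 close a ring of four atoms at the transition state, and no second molecule takes part.

The forecaster reasoned that a shift through a four-membered ring gives poor overlap at the migrating carbon. It reasoned that the amino group on C2 and the lone pair on O4 would help only a little, so the barrier should be that of an uncatalysed four-centre rearrangement. The forecaster expected the breaking carbon-carbon bond to be stretched beyond a single bond, and it expected the forming carbon-oxygen bond to be long as well. The forecaster judged that such a stretch would cost the breaking bond a greater share of its order than the forming bond would have won.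

Bond orders (Wiberg, IAO basis) and IAO charges are ours, at B3LYP-D3(BJ)/def2-SVP on the geometries of the RGD1 data set. The saddle point and the energies are that set's own: electronic energies at B3LYP-D3/TZVP in the gas phase, each side as the set optimised it. The set assigned the saddle point to this reaction with a trained classifier, and it reports no path followed from it at a DFT level.

The geometry of the saddle point shows 1.84 Å for C2-O4 and 2.14 Å for C8-C2 at the transition state. On the forming bond: the forecast of 1.85 Å for C2-O4 was 0.01 Å too long, which counts as a hit. On the breaking bond: the forecast of 1.95 Å for C8-C2 was 0.19 Å too short. How far has each bond come? In terms of bond order, C2-O4 stands at 42% of its change in bond order, and C8-C2 stands at 64% of its change in bond order. On the comparison of the two: the blind forecast that C8-C2 would be further along than C2-O4 at the transition state has the numbers leaning in its favour: they put C8-C2 ahead, though not by enough on every measure for a firm call. The two bonds of the three-atom frame stand between single and double, with a bond order of 1.36 for C8-C1 at the transition state and a bond order of 1.39 for C1-O4. On the position of the saddle point between the two sides: the transition state is central.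

How high is the climb? The calculation gives a 66.5 kcal/mol barrier above the reactant. On this height: the blind forecast of 46.0 kcal/mol for the barrier was 20.5 kcal/mol too low. For the two sides set against each other the calculation gives a 12.6 kcal/mol reaction energy. For the way back it gives a 53.9 kcal/mol reverse barrier above the product.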